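The forecaster could see the structures, the bonds that change, the level, the medium and what was asked, and it could see no number from the calculation. The structures in front of it are these: `[CH2:3]=[NH+:2][CH2-:7].COC(OC)[C:1](C)=[CH2:6]>>COC(OC)[C@:1]1(C)[CH2:7][NH:2][CH2:3][CH2:6]1`.

As drawn, from left to right, this step is a 1,3-dipolar cycloaddition of an azomethine ylide to an alkene.

Partner A is `[CH2:3]=[NH+:2][CH2-:7]`, which bears N2, C3 and C7, and partner B is `[CH2:6]=[C:1](C)C(OC)OC`, which bears C1 and C6. In partner A, N2 stands between C3 and C7, with the formal plus charge on N2 and the formal minus charge on C7. In partner B, C1 carries a methyl group and a carbon with two methoxy groups, while C6 is a terminal methylene. The new bonds are C3-C6 and C7-C1. The drawn double bonds C3-N2 and C6-C1 each drop to a single bond. The product, `COC(OC)[C@@]1(C)CCNC1`, holds a ring of five atoms.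

What barrier should a reader of these structures expect? The forecaster reasoned that the alkene has no conjugating group to activate it. It thought that the saturated acetal carbon should withdraw electrons only by induction. It expected the two substituents on C1 to raise the barrier further.

What should the two new bonds look like at the transition state? The forecaster expected them to be quite unequal. It reasoned that C3-C6 should form further along at the unsubstituted methylene and that C7-C1 should lag at the fully substituted C1.

Where on the path should the transition state lie? The forecaster reasoned that a highly reactive dipole and a quite exothermic step should put it early.

How high is the barrier in the calculation? For the numbers, what follows is electronic energy at ωB97M-V/def2-TZVP on geometries from B3LYP-D3(BJ)/def2-SVP in the gas phase, with each barrier counted from the complex of the two partners, wherever nothing else is named. The barrier in electronic energy above the complex of the two partners in the gas phase, always with the saddle point and the minima on both sides as optimised at B3LYP-D3(BJ)/def2-SVP, comes to 2.5 kcal/mol at B3LYP-D3(BJ)/def2-SVP, 4.3 kcal/mol at ωB97X-D/6-311+G(d,p), 3.8 kcal/mol at ωB97X-D/def2-SVP, 5.1 kcal/mol at ωB97X-D/def2-TZVP and 3.7 kcal/mol at ωB97M-V/def2-TZVP. The blind forecast of 13.0 kcal/mol for the barrier in electronic energy above the complex of the two partners at ωB97M-V/def2-TZVP//B3LYP-D3(BJ)/def2-SVP in the gas phase came out 9.3 kcal/mol too high. The step as a whole has a reaction energy of -67.8 kcal/mol between the minima at the two ends of the path, in electronic energy at ωB97M-V/def2-TZVP//B3LYP-D3(BJ)/def2-SVP in the gas phase.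

What does it cost to bring the partners into shape, and what do they get back? The electronic distortion energy of partner A at B3LYP-D3(BJ)/def2-SVP in the gas phase, 4.8 kcal/mol, and that of partner B, 5.6 kcal/mol, are about the same. The distorted partners then meet with an electronic interaction energy of -13.5 kcal/mol between the two distorted partners at the transition state at B3LYP-D3(BJ)/def2-SVP in the gas phase.

How long are the new bonds at the saddle point? In the calculation, the optimised structure has C3-C6 measuring 2.49 Å at the transition state. The forecast of 2.20 Å for C3-C6 came out 0.29 Å too short. Then comes C7-C1 measuring 2.52 Å. The forecast of 2.55 Å for C7-C1 came out 0.03 Å too long, which counts as a hit. The path ends with C3-C6 measuring 1.55 Å at the product end of the path and C7-C1 measuring 1.56 Å.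

What do the bonds and the charges look like at the saddle point? Charges are IAO charges and bond orders are Wiberg bond orders in the IAO basis, at B3LYP-D3(BJ)/def2-SVP. The two new bonds show C3-C6 with a bond order of 0.24 at the transition state and C7-C1 with a bond order of 0.21. Among the bonds that the partners bring along, the structure has C3-N2 with a bond order of 1.35, C6-C1 with a bond order of 1.66 and N2-C7 with a bond order of 1.35. Charge crosses between the partners too: partner A has given up 0.13 e of charge at the transition state, and partner B has taken up 0.13 e of charge at the transition state. The saddle point has a single imaginary frequency of 246i cm-1. C3-C6 makes up 53% of the stretching of the two forming bonds in the imaginary mode, and C7-C1 makes up 47% of the stretching of the two forming bonds in the imaginary mode. Along the path, C3-C6 has made 22% of its change in bond order at the transition state, and C7-C1 has made 20% of its change in bond order. At the transition state, C3-C6 and C7-C1 are about equally far along. The two new bonds are more nearly equal than the forecaster expected. The two forming bonds have made 21% of their change in bond order on average at the transition state. The blind forecast that the transition state would be early holds: the saddle point is early.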